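`[CH:6]#[N+:3][CH2-:9].C[C:2](C)=[CH:4]Oc1ccccc1>>C[C:2]1(C)[CH:6]=[N:3][CH2:9][C@H:4]1Oc1ccccc1`

`[CH:6]#[N+:3][CH2-:9].CCOC(=O)[CH:4]=[C:2](C)C>>CCOC(=O)[C@H:4]1[CH2:9][N:3]=[CH:6][C:2]1(C)C`

The two reactions drawn here belong to one class: read from left to right, each is a 1,3-dipolar cycloaddition of a nitrile ylide to an alkene.

What stays the same in both: the nitrile ylide and the bonds it makes. The ylide is a chain of three atoms. C6, with one hydrogen, is triple-bonded to N3, which carries the formal positive charge, and N3 is joined to C9, a methylene carbon with the formal negative charge. Both alkene partners have the double bond C2-C4, with two methyl groups on C2 and one hydrogen on C4. Two bonds form in each reaction: C6-C2 and C9-C4. None breaks as drawn; C2-C4 drops to a single bond.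

The one change is the remaining group on C4. In the phenoxy member it is an oxygen that links C4 to a benzene ring. In the ethoxycarbonyl member it is an ester group, attached through its carbonyl carbon, which also bears the ethoxy group. In both, the group sits directly on C4, an atom that takes one of the new bonds.

Each product is a five-membered ring holding one nitrogen and a carbon-nitrogen double bond. In it, C6 is joined to N3 by that double bond, C9 links N3 to C4, C2 keeps both methyl groups, and C4 keeps the phenoxy or ester group.

Each structure is optimised at B3LYP-D3(BJ)/def2-SVP, and the harmonic frequencies are computed on it at the same level; gaps of 1.0 kcal/mol or less are left uncalled; the two barriers have the same kind of zero: the separated molecules; all barriers here come from one level, B3LYP-D3(BJ)/def2-SVP, in the gas phase; the zero-point-corrected energy is the electronic energy plus the zero-point energy of the harmonic vibrations.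

The phenoxy member comes to a barrier of 8.7 kcal/mol in electronic energy, the ethoxycarbonyl member to one of 2.3 kcal/mol, a gap of 6.4 kcal/mol with the ethoxycarbonyl member as the lower.

In the zero-point-corrected energy the barrier is 10.0 kcal/mol for the phenoxy member and 3.7 kcal/mol for the ethoxycarbonyl member, a gap of 6.3 kcal/mol with the ethoxycarbonyl member as the lower.

The phenoxy member's barrier moves by +1.3 kcal/mol from electronic energy to the zero-point-corrected energy, the ethoxycarbonyl member's by +1.4 kcal/mol; the ethoxycarbonyl member's barrier less the phenoxy member's makes a gap of -6.4 kcal/mol before the change and of -6.3 kcal/mol after, a move of 0.1 kcal/mol.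

Taking the counted pairs of the class together, 128 pairs of 130 reactions, the median size of a barrier's move is 1.3 kcal/mol, that of a gap's move 0.2 kcal/mol; 0.4 kcal/mol or less is the move of eight gaps in ten; of the 94 pairs with a called gap in electronic energy the order is the same in the zero-point-corrected energy for 93, the other way round for none and too close to call for 1; this pair is one of those counted.

When a further pair of the class is taken up, the gap in electronic energy carries over to the zero-point-corrected energy as it is, within 0.4 kcal/mol in eight cases of ten; a single barrier is another matter: its median move, 1.3 kcal/mol, is at least twice the gap's, 0.2 kcal/mol; none of these numbers says how accurate the harmonic treatment is.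

This pair's own move of the gap, 0.1 kcal/mol, lies within the 0.4 kcal/mol that covers eight cases of ten; the pair's order holds: the ethoxycarbonyl member has the lower barrier in electronic energy and in the zero-point-corrected energy.

How often such an estimate holds was counted on some computed cases of the class; for further cases it may hold less often.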